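Notes on one step: `C[N:6]([CH2:1][CH:3]=[CH2:5])[C:7](C(F)F)=[CH2:9]>>C/[N:6]=[C:7](/C(F)F)[CH2:9][CH2:5][CH:3]=[CH2:1]`.

Bonds to make and break: C9-C5 has to form and N6-C1 has to break. That is one new bond and one lost bond, and the rest of the bookkeeping hangs on those two.

Read the left side atom by atom. N6 has three neighbours, all on single bonds: a methyl group, C1 and C7. C1 is a methylene joined to C3, and C3 is joined by a double bond to C5, a methylene end. C7 bears the difluoromethyl group and is joined by a double bond to C9, the other methylene end. Walk along the atoms C5, C3, C1, N6, C7, C9: a chain of six, with a double bond at each end of it. The new bond joins the two ends of that chain, and the bond to be broken sits in its middle.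

Now the bonds in between. C9-C7 drops to a single bond. C3-C5 drops to a single bond. C7-N6 rises to a double bond. C1-C3 rises to a double bond. Each side of the arrow has two double bonds: two between carbons on the left, one between carbons and one between carbon and nitrogen on the right.

On the right, N6 has two neighbours, the methyl group and C7. The carbon skeleton now runs C7, C9, C5, C3, C1, and C1 is the methylene end. The difluoromethyl group stays on C7 and the methyl group stays on N6. No hydrogen changes place, so the two sides are isomers, and both are drawn as open chains.

At the saddle point the reacting atoms form a ring of six atoms, and its shape is a boat. How high is the climb to that saddle point?

Energies are electronic, at B3LYP-D3(BJ)/def2-SVP; the barrier is counted from the minimum at the reactant end of the path; each number in a solvent rests on single points at the gas-phase geometries and is set against the gas phase; 0.5 kcal/mol or less counts as about the same. For this step the calculation finds a barrier of 40.8 kcal/mol in the gas phase. Acetonitrile lowers the barrier by 0.6 kcal/mol in the conductor-like model and lowers it by 0.4 kcal/mol in SMD: the second counts as about the same as in the gas phase. Toluene lowers the barrier by 0.4 kcal/mol in the conductor-like model and lowers it by 0.2 kcal/mol in SMD: both count as about the same as in the gas phase. Acetonitrile and toluene leave the barrier 0.2 kcal/mol apart, which counts as about the same, both in the conductor-like model. By charge is meant the IAO charge. The labelled atoms are, as drawn, N6, C1, C3, C5, C7 and C9, and the bonds that change at them are C9-C5, N6-C1, C7-N6, C1-C3, C9-C7 and C3-C5. At the transition state the labelled atoms bear about as much charge, signs aside, as at the reactant end of the path: within 0.10 e. Take the 8,461 steps computed alike whose labelled atoms bear about as much charge, signs aside, at the transition state, within 0.10 e: in every 100 of them acetonitrile in the conductor-like model lowers the barrier in 54, leaves it about the same in 33 and raises it in 13; this step is among the 54 with the lower barrier; in SMD acetonitrile leaves this step's barrier about the same.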